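In `[CH2:4]=[N+:1]=[N-:7].COC[C:9](C(=O)OC)=[CH2:8]>>COC[C@:9]1(C(=O)OC)[CH2:4][N:1]=[N:7][CH2:8]1`, the bonds to be made are C4-C9 and N7-C8, and no bond has to be broken outright. The step drawn here, read from left to right, is a 1,3-dipolar cycloaddition of a diazo compound to an alkene. The left side holds two molecules. One is diazomethane, a chain of three heavy atoms: the methylene carbon C4, the central nitrogen N1 with its formal positive charge, and the terminal nitrogen N7 with its formal negative charge. The other is an alkene whose double bond runs between C9 and C8. C8 is a methylene end with two hydrogens. C9 carries a methyl ester group and a methoxymethyl group, and no hydrogen. On the right stands a single molecule, a five-membered ring of three carbons and two nitrogens, in the order C9, C4, N1, N7, C8. The new bond C4-C9 joins the diazo carbon to the substituted alkene carbon, and the new bond N7-C8 joins the terminal nitrogen to the methylene end. C4-N1 drops to a single bond, and C9-C8 drops to a single bond. The formal charges on N1 and N7 are gone from the ring, and C9 stands between the ring methylene carbons C4 and C8. Both levels are run on one set of geometries, from B3LYP-D3(BJ)/def2-SVP; reaction energies are differences between the separate, relaxed molecules of the two sides; electronic energies in the gas phase are used throughout. This step's reaction energy reads -32.6 kcal/mol at B3LYP-D3(BJ)/def2-SVP and -38.3 kcal/mol at ωB97M-V/def2-TZVP: a shift of -5.7 kcal/mol. Among the 719 steps counted for this class, the median shift is -5.9 kcal/mol, with eight of ten between -7.4 kcal/mol and -4.4 kcal/mol; this step, one of those counted, lies inside that span. Given a further step of the class, the reaction energy at ωB97M-V/def2-TZVP is estimated as the one at B3LYP-D3(BJ)/def2-SVP less 5.9 kcal/mol, allowing 1.5 kcal/mol, as far as that span reaches from the median; the margin is on the shift between the two levels alone, not on how accurate either level is. For this step the rule yields -32.6 kcal/mol less 5.9 kcal/mol, that is -38.5 kcal/mol, where ωB97M-V/def2-TZVP gives -38.3 kcal/mol, 0.2 kcal/mol away, inside the margin.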